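`CC(=O)[N-:5][N+:9](C)=[CH2:4].CCC[CH:3]=[CH2:1]`

Which bonds must you make and break? Read C4-C3, N5-C1, C4-N9 and C3-C1 off this drawing: `CC(=O)[N-:5][N+:9](C)=[CH2:4].CCC[CH:3]=[CH2:1]>>CCC[C@@H:3]1[CH2:4][N:9](C)[N:5](C(C)=O)[CH2:1]1`.

The step drawn here, read from left to right, is a 1,3-dipolar cycloaddition of an azomethine imine to an alkene.

On the left you have two molecules. The azomethine imine `[CH2:4]=[N+:9](C)[N-:5]C(C)=O` offers a chain of three atoms, C4, N9 and N5, drawn with a positive charge on N9 and a negative charge on N5. The alkene `[CH2:1]=[CH:3]CCC` has C1 as its methylene end and C3 as the carbon that bears the propyl group. On the right you have one neutral molecule, `CCC[C@@H]1CN(C)N(C(C)=O)C1`, built around a five-membered ring with two neighbouring nitrogen atoms.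

What is new on the product side? C4-C3 forms, and this new bond joins the methylene end of the dipole to the propyl-bearing carbon of the alkene. N5-C1 forms as well, and this new bond joins the negatively charged nitrogen to the methylene end of the alkene. What is gone? C4-N9 drops to a single bond. C3-C1 drops to a single bond. Do you lose any link between two atoms altogether? No, you lose one bond from each of the two double bonds.

What sits at the reacting atoms? N5 carries the acetyl group, N9 carries the methyl group, and C3 carries the propyl group, while C4 and C1 carry hydrogens alone. In the product, C3 is drawn as a stereocentre of one configuration.

Energies, geometries and harmonic frequencies alike come from B3LYP-D3(BJ)/def2-SVP, gas phase; both reaction energies are differences between the separate, relaxed molecules of the two sides, product side less reactant side; in this class two molecules become one; 298.15 K, every species an ideal gas at 1 atm. For this step the calculation gives a reaction energy of -47.2 kcal/mol in electronic energy and of -28.7 kcal/mol in free energy: its correction is +18.5 kcal/mol. By itself the entropy term is +14.7 kcal/mol: of two molecules' translation and rotation only one molecule's is left in the product; the remaining +3.8 kcal/mol of the correction comes from zero-point energy and thermal enthalpy. Across all classes, over 22,021 computed steps in which two molecules become one (none larger than 28 non-hydrogen atoms), the correction has a median of +18.1 kcal/mol, and four in five lie between +16.1 kcal/mol and +19.7 kcal/mol; a step of an unknown class can go by this: add 18.1 kcal/mol to its electronic reaction energy, give or take 2.0 kcal/mol. That margin comes from the classes counted, most of them cycloadditions, and does not hold for every class: many steps that join two molecules add only about 15 kcal/mol. Among 238 counted steps of this class the median correction is +18.7 kcal/mol; +17.7 kcal/mol to +19.7 kcal/mol holds four in five; this step's own correction lies inside that range. Knowing the class sharpens the estimate: add 18.7 kcal/mol to the electronic reaction energy of a further step to reach the one in free energy, margin 1.0 kcal/mol, that range's farthest reach from its median; neither margin says how accurate a reaction energy is at this level: each measures the spread of the correction. For this step the count of molecules alone leads to -29.1 kcal/mol, the calculation to -28.7 kcal/mol: a gap of 0.4 kcal/mol, inside the count's margin of 2.0 kcal/mol. The class's rule on this step: -47.2 kcal/mol plus 18.7 kcal/mol gives -28.5 kcal/mol, 0.2 kcal/mol from the computed -28.7 kcal/mol, inside the class's margin of 1.0 kcal/mol; here the class's rule comes nearer.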